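`CCC(=O)C(C)(C)[C:1]#[CH:5].C[S:8][OH:3]>>CCC(=O)C(C)(C)/[CH:1]=[CH:5]/[S@:8](C)=[O:3]`

`COC(=O)CC(C)(C)[C:1]#[CH:5].C[S:8][OH:3]>>COC(=O)CC(C)(C)/[CH:1]=[CH:5]/[S@@:8](C)=[O:3]`

The two reactions drawn here belong to one class: read from left to right, each is a syn addition of a sulfenic acid to an alkyne over five centres, giving the vinyl sulfoxide.

The single change between the two structures is one group on the alkyne partner: the propanoyl member carries a propanoyl group where the (methoxycarbonyl)methyl member carries a (methoxycarbonyl)methyl group. In both, that group stands on an unlabelled quaternary carbon that also bears two methyl groups and is bonded to C1, so it sits on the atom next to a reacting atom. In the propanoyl member the ketone carbonyl carbon is attached directly to this quaternary carbon; in the (methoxycarbonyl)methyl member a methylene lies between it and the ester carbonyl. The alkyne is terminal: C1 is the inner carbon, and C5 is the end carbon with its hydrogen. The other molecule, the same in both members, is methanesulfenic acid, in which S8 bears a methyl group and O3, and O3 bears H3. Two bonds form, C1-H3 and C5-S8, and one breaks, O3-H3. C1-C5, triple in the alkyne, is drawn double in the product, and O3-S8 goes from single to double. Each product is a vinyl sulfoxide: S8 bears the methyl group and O3 and is bonded to C5, and it is drawn trans to the quaternary carbon.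

No lower barrier is named where the two lie within 1.0 kcal/mol; electronic energy and the gas phase apply to every barrier here; both members' barriers are counted from the separated molecules; no structure is optimised anew for either level: the geometries are those of B3LYP-D3(BJ)/def2-SVP.

At B3LYP/def2-SVP the calculation gives 15.5 kcal/mol for the propanoyl member and 13.8 kcal/mol for the (methoxycarbonyl)methyl member: the two lie 1.7 kcal/mol apart, and the (methoxycarbonyl)methyl member has the lower barrier.

The barriers at B3LYP-D3(BJ)/def2-SVP are 8.6 kcal/mol for the propanoyl member and 6.7 kcal/mol for the (methoxycarbonyl)methyl member: the (methoxycarbonyl)methyl member has the lower barrier, by 1.9 kcal/mol.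

The propanoyl member's barrier moves by -6.9 kcal/mol from B3LYP/def2-SVP to B3LYP-D3(BJ)/def2-SVP, the (methoxycarbonyl)methyl member's by -7.1 kcal/mol; the gap, the (methoxycarbonyl)methyl member's barrier less the propanoyl member's, goes from -1.7 kcal/mol to -1.9 kcal/mol: a move of 0.2 kcal/mol.

Across 274 counted pairs of 197 reactions in this class, by size, the median move is 6.4 kcal/mol for a barrier and 0.5 kcal/mol for a gap, and eight gaps of ten move by 1.0 kcal/mol or less; of the 125 pairs whose gap is called at B3LYP/def2-SVP, the order at B3LYP-D3(BJ)/def2-SVP is the same in 93, the reverse in 1 and too close to call in 31; the count takes in this pair too.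

Turning to a further pair of the class, take the gap at B3LYP/def2-SVP as the estimate of the gap at B3LYP-D3(BJ)/def2-SVP, usually to within 1.0 kcal/mol; a barrier by itself moves by 6.4 kcal/mol in the median, at least twice as far as a gap (0.5 kcal/mol); these numbers leave aside how near either level comes to the truth.

This pair's own move of the gap, 0.2 kcal/mol, lies within the 1.0 kcal/mol that covers eight cases of ten; the (methoxycarbonyl)methyl member has the lower barrier at B3LYP/def2-SVP and at B3LYP-D3(BJ)/def2-SVP alike: the order holds.

How often such an estimate holds was counted on some computed cases of the class; for further cases it may hold less often.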